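Bonds to watch, read off `C[C@:4]1(C(F)F)[CH2:6][O:3][C:7]1=O>>C[C:4](C(F)F)=[CH2:6].O=[C:7]=[O:3]`: C4-C7, C6-O3, C4-C6 and O3-C7. As drawn, from left to right, this step is a loss of carbon dioxide from a beta-lactone ([2+2] cycloreversion to an alkene). The four-membered ring of the reactant runs C4, C6, O3, C7 and back to C4. C7 is the carbonyl carbon and carries an exocyclic oxygen. C4 is a stereocentre bearing a methyl group and a difluoromethyl group. C6 is a methylene carbon. Going across the arrow, C4-C7 breaks and C6-O3 breaks. C4-C6 rises to a double bond, and that gives the alkene `[CH2:6]=[C:4](C)C(F)F`, with a methylene end at C6 and both substituents on C4. O3-C7 rises to a double bond, and that gives `O=[C:7]=[O:3]`, in which C7 holds O3 and the former carbonyl oxygen. No structure was relaxed in a solvent model: each such model acts on the gas-phase geometries as they are; all barriers rest on electronic energies from B3LYP-D3(BJ)/def2-SVP; as its zero a barrier has the reactant at its lowest located minimum. This step's barrier is 39.8 kcal/mol in the gas phase and 39.5 kcal/mol in a conductor-like polarizable continuum model of toluene, a shift of -0.3 kcal/mol with the change of medium. In the class as counted, 172 steps, the shift of the barrier has -2.1 kcal/mol as its median and -3.5 kcal/mol to -0.3 kcal/mol as the span of eight in ten; this step, itself counted, lies at the upper edge of that span. Should a further step of the class come up, to get the barrier in the conductor-like model of toluene, take 2.1 kcal/mol off the one in the gas phase, the margin being 1.8 kcal/mol (so far does the span reach from its median); what the margin covers is the shift's spread among the counted steps, not a model's error; more than half of the median shift is margin here (1.8 kcal/mol of 2.1 kcal/mol): the direction carries to a further step, the size much less so. Carried out on this step, the rule gives 39.8 kcal/mol less 2.1 kcal/mol, that is 37.7 kcal/mol, while the conductor-like model of toluene gives 39.5 kcal/mol, and that leaves 1.8 kcal/mol, inside the margin; without the 2.1 kcal/mol of the rule the gap is 0.3 kcal/mol, the smaller of the two: here the 2.1 kcal/mol takes the estimate further off.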